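The step joins two open-chain molecules: partner A is `C=CC[N+:5](=[CH2:9])[O-:4]`, which bears O4, N5 and C9, and partner B is `[CH:3]#[C:2]SC`, which bears C2 and C3. In partner A the nitrogen N5 carries a formal positive charge, an allyl group, the negatively charged oxygen O4 and a double bond to the unsubstituted methylene carbon C9. In partner B the triple bond runs between C3, which bears only a hydrogen, and C2, which bears the methylthio group. The product `C=CC[N:5]1[CH2:9][CH:3]=[C:2](SC)[O:4]1` holds a ring of five atoms. To reach it, C9-C3 forms and O4-C2 forms. C9-N5 drops to a single bond. C3-C2 drops to a double bond.

The forecaster reasoned that the sulfur lone pair pushes electron density toward the hydrogen-bearing alkyne carbon. It reasoned that the methylene carbon of the other molecule would be the electron-seeking end. From this pairing the forecaster expected the carbon-carbon bond to be the more advanced of the two new bonds at the saddle point, and it expected the carbon-oxygen contact to be the longer one. The forecaster argued that the linear alkyne would have to bend at both carbons and that the pairing of the two molecules would be mismatched, so the climb should be that of an unactivated case.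

How close have the ends come at the saddle point? The optimised structure has lengths of 2.12 Å for C9-C3 and 2.33 Å for O4-C2 at the transition state. For the carbon-carbon contact, the forecast of 2.20 Å for C9-C3 was 0.08 Å too long, which counts as a hit. The forecast of 2.50 Å for O4-C2 was 0.17 Å too long. To ask how much bonding these distances carry, a convention is needed: bond orders are Wiberg bond orders in the IAO basis and charges are IAO charges, at B3LYP-D3(BJ)/def2-SVP. On that scale C9-C3 has covered 36% of the way to its product bond order at the transition state, and O4-C2 has covered 23% of the way to its product bond order. Regarding the position of the saddle point, the transition state is early. The path runs in one stage, and along the path O4-C2 lags behind C9-C3. The blind forecast that C9-C3 would be further along than O4-C2 at the transition state has the numbers leaning in its favour: they put C9-C3 ahead, though not by enough on every measure for a firm call.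

What does the bending cost? Here energies enter: energies are given in electronic energy at ωB97X-D/def2-TZVP//B3LYP-D3(BJ)/def2-SVP in the gas phase, unless something else is named, and a barrier is counted from the complex of the two partners. In the calculation the electronic distortion energy of partner A at B3LYP-D3(BJ)/def2-SVP in the gas phase, 10.5 kcal/mol, and that of partner B, 10.3 kcal/mol, are about the same. Against these costs stands an electronic interaction energy of -15.7 kcal/mol between the two distorted partners at the transition state at B3LYP-D3(BJ)/def2-SVP in the gas phase. For the climb itself the calculation finds an 18.4 kcal/mol barrier in electronic energy above the complex of the two partners at ωB97X-D/def2-TZVP//B3LYP-D3(BJ)/def2-SVP in the gas phase. Set against this value, the blind forecast of 17.0 kcal/mol for the barrier in electronic energy above the complex of the two partners at ωB97X-D/def2-TZVP//B3LYP-D3(BJ)/def2-SVP in the gas phase was 1.4 kcal/mol too low, which counts as a hit. The step ends with a -43.6 kcal/mol reaction energy in electronic energy between the minima at the two ends of the path at ωB97X-D/def2-TZVP//B3LYP-D3(BJ)/def2-SVP in the gas phase.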